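How high is the barrier of this step, and how far does that number differ from level to level: `C[C:10](Cl)=[CH2:4].O=[N+]([O-])c1ccc([C:3](=[O:1])[O:5][OH:8])cc1>>C[C@:10]1(Cl)[CH2:4][O:8]1.O=[N+]([O-])c1ccc([C:3]([OH:1])=[O:5])cc1`?

Start with the bonds that have to be made and broken. C4-O8 and C10-O8 form, and the ring of the product holds C4, C10 and O8. O8-O5 breaks, O8-H8 breaks as well, and H8-O1 forms on the carbonyl oxygen O1 of the acid group. Reading the drawing further, C4-C10 drops to a single bond, C3-O1 drops to a single bond, and O5-C3 rises to a double bond. The chlorine and the methyl group stay on C10, and the nitro group stays on the benzene ring. As drawn, from left to right, this step is an epoxidation of an alkene by a peracid (the Prilezhaev reaction).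

Now to your question. The calculation located the saddle point of this step and the minima on both sides, and all of these structures were optimised at B3LYP-D3(BJ)/def2-SVP. Every other level below is a single point on those geometries. The setting, unless another is named: electronic energy, B3LYP-D3(BJ)/def2-SVP, the gas phase, with a barrier measured from the separated molecules. Two things are open from here. Which way does the barrier shift at each other level, and by how many kcal/mol? And what barrier does each level then give?

Take first the level that shares its basis set with the geometry's own level: with B3LYP-D3(BJ)/def2-SVP as the reference, B3LYP/def2-SVP//B3LYP-D3(BJ)/def2-SVP gives a barrier, counted from the separated molecules, that is 4.0 kcal/mol higher, in electronic energy in the gas phase. Next comes the level that keeps the name of the geometry's own level and changes the basis set: with B3LYP-D3(BJ)/def2-SVP as the reference, B3LYP-D3(BJ)/def2-TZVP//B3LYP-D3(BJ)/def2-SVP gives a barrier, counted from the separated molecules, that is 1.1 kcal/mol higher, in electronic energy in the gas phase. Last comes the level with another functional and another basis set: with B3LYP-D3(BJ)/def2-SVP as the reference, ωB97X-D/6-311+G(d,p)//B3LYP-D3(BJ)/def2-SVP gives a barrier, counted from the separated molecules, that is 8.3 kcal/mol higher, in electronic energy in the gas phase.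

Now the barriers themselves, beginning at the geometry's own level and then in that same order. Keeping the structures of the saddle point and of the minima on both sides as B3LYP-D3(BJ)/def2-SVP gave them, the barrier in electronic energy above the separated molecules in the gas phase is 11.9 kcal/mol at B3LYP-D3(BJ)/def2-SVP, 15.9 kcal/mol at B3LYP/def2-SVP, 13.0 kcal/mol at B3LYP-D3(BJ)/def2-TZVP and 20.2 kcal/mol at ωB97X-D/6-311+G(d,p).

One question remains: what does the whole step come to, from the separate molecules on the left of the arrow to those on the right? The optimised minima at the geometry's own level give a reaction energy that comes to -50.0 kcal/mol between the separate, relaxed molecules of the two sides, in electronic energy at B3LYP-D3(BJ)/def2-SVP in the gas phase. The level sharing its basis set shows a reaction energy that comes to -50.1 kcal/mol between the separate, relaxed molecules of the two sides, in electronic energy at B3LYP/def2-SVP//B3LYP-D3(BJ)/def2-SVP in the gas phase. With the other basis set, the calculation has a reaction energy that comes to -47.0 kcal/mol between the separate, relaxed molecules of the two sides, in electronic energy at B3LYP-D3(BJ)/def2-TZVP//B3LYP-D3(BJ)/def2-SVP in the gas phase. The remaining level stands at a reaction energy that comes to -54.2 kcal/mol between the separate, relaxed molecules of the two sides, in electronic energy at ωB97X-D/6-311+G(d,p)//B3LYP-D3(BJ)/def2-SVP in the gas phase.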